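Let us start with what the forecaster could see and what it could not: it had the structures, the bonds that change, the level, the medium and the question, and it had no number of the calculation. We draw the step on the board: `CC[C:9]#[N+:2][CH2-:1].C[C:5]#[C:4]C1CCC1>>CC[C:9]1=[N:2][CH2:1][C:4](C2CCC2)=[C:5]1C`. The step drawn here, read from left to right, is a 1,3-dipolar cycloaddition of a nitrile ylide to an alkyne. Partner A is `[CH2-:1][N+:2]#[C:9]CC`, which bears C1, N2 and C9, and partner B is `C[C:5]#[C:4]C1CCC1`, which bears C4 and C5.

Now we read the drawing. In partner A, C9 carries an ethyl group, N2 carries the formal positive charge and C1 is a methylene end with the formal negative charge. In partner B, C5 carries a methyl group, C4 carries a cyclobutyl ring, and a triple bond joins them. The drawing has two new bonds, C9-C5 and C1-C4. The product holds a five-membered ring.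

From these structures the forecaster reasoned that the nitrile ylide was a very reactive dipole. It judged an alkyne with only alkyl groups to have no electronic activation. The forecaster expected the barrier to come mainly from the distortion needed to bend two nearly linear partners. It reasoned that a large gain in bonding and an unstable reactant pair would pull the barrier down. The forecaster pictured the highest occupied orbital of the ylide concentrated on C1, probably mistakenly, since in such a nitrile ylide that orbital is usually largest on the nitrile carbon, C9. From that picture it reasoned that attack of C1 on the alkyne would dominate. It thought C9 would lag. The forecaster expected C1-C4 to be the shorter forming bond and C9-C5 the longer one. It thought the cyclobutyl group on C4 would stretch C1-C4 slightly. The forecaster concluded that strongly exothermic ring formation and loose forming bonds would place the transition state early.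

Now we turn to the calculation. One convention for the board: unless the sentence names something else, read every energy as electronic energy at ωB97M-V/def2-TZVP on geometries from B3LYP-D3(BJ)/def2-SVP in the gas phase and every barrier as measured from the separated molecules. The whole step comes to a -94.1 kcal/mol reaction energy between the separate, relaxed molecules of the two sides, in electronic energy at ωB97M-V/def2-TZVP//B3LYP-D3(BJ)/def2-SVP in the gas phase.

We look at the frontier orbitals next. Partner A has the HOMO of partner A at -5.3 eV at B3LYP-D3(BJ)/def2-SVP and the LUMO of partner A at -0.1 eV at B3LYP-D3(BJ)/def2-SVP. Partner B has the HOMO of partner B at -6.7 eV at B3LYP-D3(BJ)/def2-SVP and the LUMO of partner B at 1.2 eV at B3LYP-D3(BJ)/def2-SVP. The gap from the HOMO of partner A to the LUMO of partner B at B3LYP-D3(BJ)/def2-SVP, 6.5 eV, and the gap from the HOMO of partner B to the LUMO of partner A at B3LYP-D3(BJ)/def2-SVP, 6.6 eV, are about the same.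

Next we split the climb into its parts. The 10.3 kcal/mol of electronic energy to distort partner A, the 8.3 kcal/mol of electronic energy to distort partner B and the electronic interaction energy of -10.7 kcal/mol between them add up to the barrier of 7.9 kcal/mol in electronic energy above the separated molecules at B3LYP-D3(BJ)/def2-SVP in the gas phase. The electronic distortion energy of partner B at B3LYP-D3(BJ)/def2-SVP in the gas phase, 8.3 kcal/mol, is smaller than that of partner A, 10.3 kcal/mol. The calculation gives the climb itself as a barrier of 10.5 kcal/mol above the separated molecules, in electronic energy at ωB97M-V/def2-TZVP//B3LYP-D3(BJ)/def2-SVP in the gas phase. The blind forecast of 9.0 kcal/mol for the barrier in electronic energy above the separated molecules at ωB97M-V/def2-TZVP//B3LYP-D3(BJ)/def2-SVP in the gas phase came out 1.5 kcal/mol too low, which counts as a hit.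

Let us go to the saddle point itself. It has a single imaginary frequency of 320i cm-1. In that mode, C9-C5 makes up 34% of the stretching of the two forming bonds in the imaginary mode, and C1-C4 makes up 66% of the stretching of the two forming bonds in the imaginary mode. The optimised structure has C9-C5 measuring 2.43 Å at the transition state. The forecast of 2.55 Å for C9-C5 came out 0.12 Å too long, which counts as a hit. For the other forming bond, the same structure has C1-C4 measuring 2.52 Å. The forecast of 2.25 Å for C1-C4 came out 0.27 Å too short. Side by side, C9-C5 at the transition state, 2.43 Å, is shorter than C1-C4, 2.52 Å. The forecast that C1-C4 would be the shorter forming bond does not hold. In the product ring we read C9-C5 measuring 1.49 Å at the product end of the path and C1-C4 measuring 1.51 Å.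

A note on terms: bond orders are Wiberg bond orders in the IAO basis and charges are IAO charges, at B3LYP-D3(BJ)/def2-SVP. At the saddle point we write down C9-C5 with a bond order of 0.21 at the transition state and C1-C4 with a bond order of 0.20. Inside the partners we read C5-C4 with a bond order of 2.56 and C1-N2 with a bond order of 1.46. Between the partners, partner A has given up 0.10 e of charge at the transition state, and partner B has taken up 0.10 e of charge at the transition state.

How far have the two forming bonds come? On average the two forming bonds stand at 19% of their change in bond order at the transition state. C1-C4 and C9-C5 are about equally far along at the transition state. Along the path the bonds change in one stage. The blind forecast that the transition state would be early holds: the transition state is early.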